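What do the drawn structures show before any number is asked for? In `N[O:9]/[C:5](O)=C\[CH:2]=[CH2:3]` the carbon C5 carries a hydroxyl group and the oxygen O9, and O9 in turn carries an amino group. C5 is one end of a chain of four carbons with two double bonds; C2 and the methylene end C3 make up the other double bond. In `N[O:9][CH2:3][C@@H:2]1C=[C:5]1O` a ring of three carbons has appeared, with the hydroxyl group still on C5 and the aminooxy group now on C3. Three things have to happen in the same step: C5-O9 breaks, C3-O9 forms, and C5-C2 closes the ring. The reacting atoms C5, C2, C3 and O9 make a ring of four atoms at the transition state.

What would one expect from this alone? Although O9 moves between the ends of the four-carbon chain, the forecaster mistook the step for a shift of oxygen across three carbons, and reasoned that such a shift is electronically disfavoured as a single event. It thought that the bond from oxygen to C5 would therefore be cleaved to a greater degree than the bond to C3 is made. The forecaster assumed that the nitrogen next to O9 helps the departing fragment, and that the hydroxyl group steadies positive character on C5. The new bond to C3 was expected to be the longer of the two at the saddle point, since the forecaster mistakenly pictured the oxygen travelling across an allyl unit, where the chain is in fact a diene. The forecaster argued that giving up conjugation to build a small unsaturated ring should be costly, so the climb should exceed that of an ordinary sigmatropic shift.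

How long are the three bonds at the saddle point? The optimised structure has C5-C2 at 1.87 Å and C3-O9 at 1.92 Å and C5-O9 at 2.10 Å at the transition state. For the breaking bond, the forecast of 2.05 Å for C5-O9 came out 0.05 Å too short, which counts as a hit. The forecast of 2.15 Å for C3-O9 came out 0.23 Å too long.

Lengths alone leave open how far each bond has come. A convention is needed: charges are IAO charges and bond orders are Wiberg bond orders in the IAO basis, at B3LYP-D3(BJ)/def2-SVP. By that measure C5-O9 has covered 72% of the way to its product bond order at the transition state, while C3-O9 has covered 47% of the way to its product bond order. On the two bonds to oxygen, the blind forecast that C5-O9 would be further along than C3-O9 at the transition state holds: at the transition state, C5-O9 is further along than C3-O9. And the sequence over the whole path? Along the path C5-O9 changes before C3-O9, and the path runs in one stage.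

How high is the saddle point? One more convention: unless something else is named, an energy here is an electronic energy at ωB97M-V/def2-TZVP on geometries from B3LYP-D3(BJ)/def2-SVP in the gas phase, and a barrier is counted from the minimum at the reactant end of the path. The calculation finds a 99.0 kcal/mol barrier in electronic energy above the minimum at the reactant end of the path at ωB97M-V/def2-TZVP//B3LYP-D3(BJ)/def2-SVP in the gas phase. The blind forecast of 58.0 kcal/mol for the barrier in electronic energy above the minimum at the reactant end of the path at ωB97M-V/def2-TZVP//B3LYP-D3(BJ)/def2-SVP in the gas phase came out 41.0 kcal/mol too low. Where does the step end? The product side lies at a 41.2 kcal/mol reaction energy in electronic energy between the minima at the two ends of the path at ωB97M-V/def2-TZVP//B3LYP-D3(BJ)/def2-SVP in the gas phase.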